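In the step `C[C:9]#[N+:3][CH2-:7].C/[CH:1]=[CH:5]/C1CCC1>>C[C:9]1=[N:3][CH2:7][C@@H:1](C)[C@@H:5]1C1CCC1`, C9 bears a methyl group and is bonded to N3, while C7 is a bare methylene end on the other side of N3. Across the double bond of the partner, C1 bears a methyl group and C5 a cyclobutyl group. The step drawn here, read from left to right, is a 1,3-dipolar cycloaddition of a nitrile ylide to an alkene. The drawn product shows C9-C5 and C7-C1 as new bonds, and C5-C1 drops to a single bond. A five-membered ring closes through C9, N3, C7, C1 and C5.

The forecaster reasoned that the high-lying highest occupied orbital of the nitrile ylide would let it add readily even to an alkene without electron-withdrawing groups. The forecaster thought that the methyl and cyclobutyl groups would make this alkene a poorer partner than a conjugated acceptor. It expected the cyclobutyl group next to C5 to add some cost as C9 approached. It judged that the intrinsic reactivity of the dipole would still decide the barrier. The forecaster expected the reaction energy to be strongly downhill. It reasoned that two pi bonds would be traded for two carbon-carbon sigma bonds. It reasoned that the carbon-nitrogen bond would relax from a formal triple to an imine double bond and that the charge separation of the ylide would be quenched.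

How high is the saddle point? Unless something else is named, an energy here is an electronic energy at ωB97M-V/def2-TZVP on geometries from B3LYP-D3(BJ)/def2-SVP in the gas phase and a barrier is counted from the separated molecules. The calculation gives a barrier of 8.4 kcal/mol at ωB97M-V/def2-TZVP//B3LYP-D3(BJ)/def2-SVP in the gas phase, in electronic energy, above the separated molecules. Concerning the height of that saddle point, the blind forecast of 12.0 kcal/mol for the barrier in electronic energy above the separated molecules at ωB97M-V/def2-TZVP//B3LYP-D3(BJ)/def2-SVP in the gas phase proved 3.6 kcal/mol too high. Zero-point energy comes next, with a barrier of 9.5 kcal/mol at ωB97M-V/def2-TZVP//B3LYP-D3(BJ)/def2-SVP in the gas phase, in electronic energy with zero-point energy, above the separated molecules. Enthalpy stands at a barrier of 9.0 kcal/mol at ωB97M-V/def2-TZVP//B3LYP-D3(BJ)/def2-SVP in the gas phase, in enthalpy, above the separated molecules. Free energy brings a barrier of 21.6 kcal/mol at ωB97M-V/def2-TZVP//B3LYP-D3(BJ)/def2-SVP in the gas phase, in free energy (harmonic, 1 atm), above the separated molecules. The low modes receive their own treatment, which yields a barrier of 22.3 kcal/mol at ωB97M-V/def2-TZVP//B3LYP-D3(BJ)/def2-SVP in the gas phase, in free energy (low modes after Grimme, 1 atm), above the separated molecules. The standard state of a free energy for a dissolved species is a reference concentration of each species, set on the molar scale, where a gas takes a reference pressure. On the molar scale the harmonic free energy comes to a barrier of 19.7 kcal/mol at ωB97M-V/def2-TZVP//B3LYP-D3(BJ)/def2-SVP in the gas phase, in free energy (harmonic, 1 M), above the separated molecules. The low-mode treatment on that scale yields a barrier of 20.4 kcal/mol at ωB97M-V/def2-TZVP//B3LYP-D3(BJ)/def2-SVP in the gas phase, in free energy (low modes after Grimme, 1 M), above the separated molecules.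

So far each count has opened at the separated molecules. The other starting point is the complex that the two partners form at the reactant end of the path. From this minimum the calculation reaches a barrier of 11.6 kcal/mol at ωB97M-V/def2-TZVP//B3LYP-D3(BJ)/def2-SVP in the gas phase, in electronic energy, above the complex of the two partners. Free energy from the same complex shows a barrier of 15.2 kcal/mol at ωB97M-V/def2-TZVP//B3LYP-D3(BJ)/def2-SVP in the gas phase, in free energy (harmonic, 1 atm), above the complex of the two partners.

What remains is where the step leads. The step has a reaction energy of -65.4 kcal/mol at B3LYP-D3(BJ)/def2-SVP in the gas phase, in electronic energy, between the minima at the two ends of the path. The same path has a reaction energy of -73.8 kcal/mol at ωB97M-V/def2-TZVP//B3LYP-D3(BJ)/def2-SVP in the gas phase, in electronic energy, between the minima at the two ends of the path. The two sides have a reaction energy of -77.4 kcal/mol at ωB97M-V/def2-TZVP//B3LYP-D3(BJ)/def2-SVP in the gas phase, in electronic energy, between the separate, relaxed molecules of the two sides. The blind forecast of -58.0 kcal/mol for the reaction energy in electronic energy between the separate, relaxed molecules of the two sides at ωB97M-V/def2-TZVP//B3LYP-D3(BJ)/def2-SVP in the gas phase proved 19.4 kcal/mol too high.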